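The ring to look at has five atoms at the saddle point, and all five can be picked out of the reaction as drawn: `C=CC[N+:5](=[CH2:9])[O-:6].C[C:7]#[C:2]CO>>C=CC[N:5]1[CH2:9][C:7](C)=[C:2](CO)[O:6]1`. I start by marking what is joined to what on each side of the arrow. Three of the five atoms come from the nitrone `C=CC[N+:5](=[CH2:9])[O-:6]`: the methylene carbon C9, the nitrogen N5 and the oxygen O6. The other two come from the alkyne `C[C:7]#[C:2]CO`: C7 and C2.

As drawn, N5 carries the formal plus charge and the allyl group, O6 carries the formal minus charge, and C9 is double-bonded to N5. In the alkyne, C7 carries a methyl group, C2 carries a hydroxymethyl group, and a triple bond joins the two. The ends of the alkyne are different, so the drawing fixes one orientation. On the product side, C9 is bonded to C7, the carbon with the methyl group, and O6 is bonded to C2, the carbon with the hydroxymethyl group.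

The product `C=CC[N:5]1[CH2:9][C:7](C)=[C:2](CO)[O:6]1` has a five-membered ring made of N5, C9, C7, C2 and O6, and it bears no formal charges. N5 and O6 stay joined to each other in that ring. C7 and C2 are now the two ends of a ring double bond, each with its original group attached. The allyl group stands on N5 on both sides of the arrow, with its carbon-carbon double bond untouched, and the hydroxyl group on the side chain at C2 is untouched too. Neither of them joins the ring. Every atom of the two starting molecules is in the product, so nothing leaves. How high is the barrier to that ring?

Energies are electronic, at B3LYP-D3(BJ)/def2-SVP; the barrier is counted from the complex of the two partners; each number in a solvent rests on single points at the gas-phase geometries and is set against the gas phase; 0.5 kcal/mol or less counts as about the same. For this ring closure, the calculation finds a barrier of 19.6 kcal/mol in the gas phase. In acetonitrile the conductor-like model raises the barrier by 1.1 kcal/mol and SMD raises it by 1.4 kcal/mol. In toluene the conductor-like model raises the barrier by 0.6 kcal/mol and SMD raises it by 0.7 kcal/mol. Between the two solvents in the conductor-like model the barrier differs by 0.5 kcal/mol, which counts as about the same. The charges are IAO charges. The labelled atoms are C9, N5 and O6 of the nitrone and C7 and C2 of the alkyne: C9-C7 and O6-C2 form, C9-N5 drops to a single bond and C7-C2 drops to a double bond. Signs aside, the labelled atoms bear 0.27 e less charge at the transition state than at the reactant end of the path. Of every 100 steps computed alike whose labelled atoms bear over 0.10 e less charge, signs aside, at the transition state, acetonitrile in the conductor-like model lowers the barrier in 31, leaves it about the same in 35 and raises it in 34: this step is one of the 34 with the higher barrier; in SMD acetonitrile raises this step's barrier.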